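`CO[C:7]1=[CH:6][CH:2]=[CH:4]C1.O=C[CH:8]=[CH2:3]`

Student: How high is the barrier for this cycloaddition, and does the answer depend on the level named beside it?

Tutor: Begin with the six reacting atoms at the saddle point, which form a ring there: C7, C6, C2 and C4 from `CO[C:7]1=[CH:6][CH:2]=[CH:4]C1`, C8 and C3 from `O=C[CH:8]=[CH2:3]`. C7 carries the methoxy group, and C8 carries the aldehyde group. Reading the whole step as `CO[C:7]1=[CH:6][CH:2]=[CH:4]C1.O=C[CH:8]=[CH2:3]>>CO[C@:7]12C[C@H:4]([CH:2]=[CH:6]1)[C@H:8](C=O)[CH2:3]2`, two bonds form: C7-C3 is a new bond, and C4-C8 is a new bond. Inside the diene, C7-C6 drops to a single bond, C2-C4 drops to a single bond, and C6-C2 rises to a double bond. In the other partner, C3-C8 drops to a single bond. The product `CO[C@@]12C=C[C@@H](C1)[C@H](C=O)C2` is bicyclic, with the methoxy group at a bridgehead. The transition state located for this step is endo, with the aldehyde partner s-cis.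

Now to what is open. How high does that saddle point lie above the two separate molecules? What does the reaction energy come to? And what becomes of both numbers when other levels are applied as single points to the optimised structures?

A convention has to stand before any energy: the level is B3LYP-D3(BJ)/def2-SVP in the gas phase and the energies are given in electronic energy, unless something else is named; a barrier is counted from the separated molecules. At the geometry's own level, the calculation gives a barrier of 8.4 kcal/mol in electronic energy above the separated molecules at B3LYP-D3(BJ)/def2-SVP in the gas phase. Beside it stands a reaction energy in electronic energy between the separate, relaxed molecules of the two sides at B3LYP-D3(BJ)/def2-SVP in the gas phase that comes to -21.6 kcal/mol.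

Next take the two single-point levels in turn, by basis set. For the one with the Pople-type basis set the result is a barrier of 14.1 kcal/mol in electronic energy above the separated molecules at ωB97X-D/6-311+G(d,p)//B3LYP-D3(BJ)/def2-SVP in the gas phase. Set against the starting level, going from B3LYP-D3(BJ)/def2-SVP to ωB97X-D/6-311+G(d,p)//B3LYP-D3(BJ)/def2-SVP, in electronic energy in the gas phase, raises the barrier, counted from the separated molecules, by 5.8 kcal/mol. The products come out with a reaction energy in electronic energy between the separate, relaxed molecules of the two sides at ωB97X-D/6-311+G(d,p)//B3LYP-D3(BJ)/def2-SVP in the gas phase that comes to -24.7 kcal/mol.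

The remaining level yields a barrier of 15.9 kcal/mol in electronic energy above the separated molecules at ωB97X-D/def2-TZVP//B3LYP-D3(BJ)/def2-SVP in the gas phase. Its companion for the two sides of the equation is a reaction energy in electronic energy between the separate, relaxed molecules of the two sides at ωB97X-D/def2-TZVP//B3LYP-D3(BJ)/def2-SVP in the gas phase that comes to -22.7 kcal/mol. As for your question about the name beside the number, going from B3LYP-D3(BJ)/def2-SVP to ωB97X-D/def2-TZVP//B3LYP-D3(BJ)/def2-SVP, in electronic energy in the gas phase, raises the barrier, counted from the separated molecules, by 7.5 kcal/mol.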